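I start with the two molecules as drawn. `C=C[C:2]#[N+:6][O-:3]` has a vinyl group on C2. C2 is triply bonded to N6, and N6 bears the positive formal charge. O3 sits on N6 and bears the negative one. `CO/[CH:1]=[CH:4]/[N+](=O)[O-]` is an alkene, C1 and C4. A methoxy group sits on C1. A nitro group sits on C4. The two groups stand across the double bond from each other.

Now the product, `C=C[C:2]1=[N:6][O:3][C@H:4]([N+](=O)[O-])[C@H:1]1OC`. I read off what has to change. C2-C1 forms. O3-C4 forms. C2-N6 drops to a double bond. C1-C4 drops to a single bond. The methoxy carbon ends up beside the vinyl-bearing carbon, and the nitro carbon ends up on oxygen. The drawn product holds a ring of five members.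

At the saddle point the reacting atoms form a ring of five atoms: C2, N6, O3, C4, C1. That settles the step for me. The geometries, the saddle point and the minima on both sides, were optimised at B3LYP-D3(BJ)/def2-SVP. Every other level here is a single point on those geometries.

What is still open? How high is the barrier at the geometry's own level? What do the other two levels give for the same step? How much energy is set free?

I need a convention before any energy: barriers are counted from the separated molecules; unless something else is named they are given in electronic energy, in the gas phase, at B3LYP-D3(BJ)/def2-SVP.

I take the barriers as a group, and on the geometries optimised at B3LYP-D3(BJ)/def2-SVP, the saddle point's and those of the minima on both sides, the barrier in electronic energy above the separated molecules in the gas phase comes to 12.3 kcal/mol at B3LYP-D3(BJ)/def2-SVP, 18.9 kcal/mol at B3LYP/6-31G(d) and 11.0 kcal/mol at B3LYP-D3(BJ)/6-31G(d).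

Next, the reaction energies, in the same order of levels. The geometry's own level yields a reaction energy in electronic energy between the separate, relaxed molecules of the two sides at B3LYP-D3(BJ)/def2-SVP in the gas phase that comes to -34.9 kcal/mol. Then I have a reaction energy in electronic energy between the separate, relaxed molecules of the two sides at B3LYP/6-31G(d)//B3LYP-D3(BJ)/def2-SVP in the gas phase that comes to -31.0 kcal/mol. The third entry is a reaction energy in electronic energy between the separate, relaxed molecules of the two sides at B3LYP-D3(BJ)/6-31G(d)//B3LYP-D3(BJ)/def2-SVP in the gas phase that comes to -38.7 kcal/mol.

Now the shifts of the barrier against the geometry's own level. Set against B3LYP-D3(BJ)/def2-SVP, B3LYP/6-31G(d)//B3LYP-D3(BJ)/def2-SVP raises the barrier, counted from the separated molecules, by 6.5 kcal/mol, both in electronic energy in the gas phase. Set against B3LYP-D3(BJ)/def2-SVP, B3LYP-D3(BJ)/6-31G(d)//B3LYP-D3(BJ)/def2-SVP lowers the barrier, counted from the separated molecules, by 1.3 kcal/mol, both in electronic energy in the gas phase.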